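A student asks: how does the ring in `COC(=O)[C:8]1=[C:6](c2cccc(F)c2)[CH2:7][C:9](=[O:3])[CH2:2]1>>COC(=O)[C:8]([C:6](c1cccc(F)c1)=[CH2:7])=[CH2:2].[C-:9]#[O+:3]` come apart?

Let us start from the drawing. The reactant is a five-membered ring ketone. C9 is the carbonyl carbon and carries O3. Its two ring neighbours are the methylene carbons C7 and C2. C7 is bonded to C6, and C6 carries a fluorophenyl ring, with the fluorine meta to C6. C2 is bonded to C8, and C8 carries the methyl ester group. C6 and C8 are joined by the ring's double bond, so the ester group and the fluorophenyl ring stand on the two ends of that double bond.

On the right of the arrow the ring is gone. Two bonds break, C7-C9 and C2-C9, and with them C9 and O3 leave as carbon monoxide. The four carbons left behind make an open chain that runs C7, C6, C8, C2, with a methylene end at C7 and another at C2. In the drawing C7-C6 rises to a double bond, C8-C2 rises to a double bond, and C6-C8 drops to a single bond. C9-O3 is drawn double on the left and triple on the right, in the carbon monoxide.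

The step drawn here, read from left to right, is a cheletropic loss of carbon monoxide from a cyclic ketone to a diene.

Three things are open about this step: where its transition state lies, how high it stands, and how much of their change the two breaking bonds have made by then.

For the numbers ahead, the level is B3LYP-D3(BJ)/def2-SVP in the gas phase and the energies are given in electronic energy, unless something else is named; a barrier is counted from the minimum at the reactant end of the path. By bond order is meant the Wiberg bond order in the IAO basis, by charge the IAO charge.

Take C9 and its two ring neighbours, C7 and C2: 1% into the stretch of the path in which the bonds change, the electronic energy at B3LYP-D3(BJ)/def2-SVP in the gas phase stands at 17.0 kcal/mol above the minimum at the reactant end of the path; C7-C9 is 1.59 Å long (bond order 0.90), C2-C9 is 1.56 Å long (0.92).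

Where does the transition state lie? The transition state comes at 54% of the stretch of the path in which the bonds change. Watch the same three carbons, C7, C2 and C9: 54% into the stretch of the path in which the bonds change, the electronic energy at B3LYP-D3(BJ)/def2-SVP in the gas phase stands at 53.9 kcal/mol above the minimum at the reactant end of the path; C7-C9 is 2.18 Å long (bond order 0.37), C2-C9 is 2.09 Å long (0.42). The point at 54% of that stretch is not the path's end: its energy stands 25.4 kcal/mol above the minimum at the product end of the path. The step has a reaction energy in electronic energy between the minima at the two ends of the path at B3LYP-D3(BJ)/def2-SVP in the gas phase that comes to 28.5 kcal/mol.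

How high is the barrier? The path shows a barrier in electronic energy above the minimum at the reactant end of the path at B3LYP-D3(BJ)/def2-SVP in the gas phase that comes to 53.9 kcal/mol, and beside it stands a barrier in electronic energy above the minimum at the reactant end of the path at ωB97M-V/def2-TZVP//B3LYP-D3(BJ)/def2-SVP in the gas phase that comes to 55.0 kcal/mol.

How much of their change have C7-C9 and C2-C9 made at the transition state? The two breaking bonds have made 59% of their change in bond order at the transition state, on average: by that measure (under 40% early, over 60% late) it is central; where it lies on the way, in per cent of the stretch, is another measure. With the geometries unchanged, a better level, ωB97M-V/def2-TZVP, gives this step a reaction energy of +23.5 kcal/mol.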